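`C[C:9](O)=[C:6](C)C.N[CH:2]=[O:4]`

Note to self on this step, reading the atoms off the drawing. C9 carries a hydroxyl group and a methyl group. C6 carries two methyl groups. C9 and C6 are joined by a double bond, so the first partner is a tetrasubstituted enol. In the second partner, formamide, C2 carries an amino group and a hydrogen and is double-bonded to O4.

The step as drawn: `C[C:9](O)=[C:6](C)C.N[CH:2]=[O:4]>>C[C@@:9]1(O)[C@@H:2](N)[O:4][C:6]1(C)C`

Two bonds form, C9-C2 and C6-O4. C9-C6 drops to a single bond, and C2-O4 drops to a single bond. The drawn product is a four-membered ring that runs C9, C2, O4, C6. C9 keeps its hydroxyl and methyl groups, C2 keeps its amino group and hydrogen, and C6 keeps both methyl groups. Nothing leaves and no hydrogen moves, so every atom of the two partners is still there in the product.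

Now the forecaster's line of thought, from the structures alone. The forecaster reasoned that a thermal closure of four centers could not run through a symmetric geometry with the orbitals in phase. It reasoned that one bond would have to run well ahead of the other. The forecaster thought that the hydroxyl on C9 would push electron density onto C6. That should leave C9 electron-poor against the electrophilic C2, and it should leave C6 nucleophilic against an electron-rich O4. Neither new bond would then have a good donor-acceptor match, and the forecaster concluded that the barrier would pay for this. The forecaster expected C9-C2 to lead, as the usual opening event of such closures. O4 would then reach back to close C6-O4. The forecaster expected an endothermic closure and therefore a late transition state. It also reasoned that the uneven bond formation would divide the path into two stages, with the second bond closing only after the first was essentially made.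

Bookkeeping for everything below: barriers are counted from the complex of the two partners; unless something else is named they are given in electronic energy, in the gas phase, at B3LYP-D3(BJ)/def2-SVP. Also, the bond orders are of Wiberg's kind, in the IAO basis.

The two distances to watch are C9-C2 and C6-O4, with their bond orders beside them. Take a point close to the start of the stretch. 5% into the stretch of the path in which the bonds change, the electronic energy at B3LYP-D3(BJ)/def2-SVP in the gas phase stands at 31.4 kcal/mol above the complex of the two partners; C9-C2 is 2.24 Å long (bond order 0.09), C6-O4 is 2.44 Å long (0.03).

Next stop is the saddle point, the top of the profile. Where on the stretch does it sit? The transition state lies at 46% of the stretch of the path in which the bonds change. The saddle point carries a barrier of 61.3 kcal/mol in electronic energy above the complex of the two partners at B3LYP-D3(BJ)/def2-SVP in the gas phase. Beside it stands a barrier of 59.6 kcal/mol in electronic energy above the complex of the two partners at ωB97M-V/def2-TZVP//B3LYP-D3(BJ)/def2-SVP in the gas phase. As for the height, the blind forecast of 44.0 kcal/mol for the barrier in electronic energy above the complex of the two partners at B3LYP-D3(BJ)/def2-SVP in the gas phase lies 17.3 kcal/mol under the calculated value. The blind forecast that the transition state would be late does not hold: judged by how far the bond changes have come, the transition state is central.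

How do the two new bonds stand against each other at the top? At the transition state, C6-O4 is less advanced than C9-C2. Taking each new bond on its own along the stretch, C9-C2 is half changed at 40% of the stretch of the path in which the bonds change, and C6-O4 is half changed at 56% of that stretch. Now the sequence. The blind forecast that C9-C2 would change before C6-O4 along the path has the numbers leaning in its favor: they put C9-C2 ahead, though not by enough on every measure for a firm call. On the shape of the whole path, the forecast that the path would run in two stages does not hold: the path runs in one stage.

The last thing to look at is the same pair of distances toward the other end of the stretch. 95% into the stretch of the path in which the bonds change, the electronic energy at B3LYP-D3(BJ)/def2-SVP in the gas phase stands at 29.4 kcal/mol above the complex of the two partners; C9-C2 is 1.55 Å long (bond order 0.92), C6-O4 is 1.71 Å long (0.80).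

The point at 95% of that stretch is not the path's end: its energy stands 16.9 kcal/mol above the minimum at the product end of the path. The whole step carries a 12.5 kcal/mol reaction energy in electronic energy between the minima at the two ends of the path at B3LYP-D3(BJ)/def2-SVP in the gas phase.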